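In `O=[c:5]1[o:1][n:9][c:8](-[c:7]2ccc(-c3ccccc3Cl)nc2)[o:2]1>>O=[C:5]=[O:1].Clc1ccccc1-c1cc[c:7]([N:9]=[C:8]=[O:2])cn1`, C8 bears a pyridine ring through that ring's carbon C7, and the ring neighbours of C8 are N9 and O2. The step drawn here, read from left to right, is a loss of carbon dioxide from a dioxazolone to an isocyanate (the Lossen type). The reactant `O=[c:5]1[o:1][n:9][c:8](-[c:7]2ccc(-c3ccccc3Cl)nc2)[o:2]1` is a neutral five-membered ring made up of C5, O1, N9, C8 and O2, and none of these five atoms bears a hydrogen or a formal charge. C5 stands between the two ring oxygens O1 and O2 and carries a third oxygen outside the ring as a carbonyl group. O1 is bonded to N9, which has no substituent and has O1 and C8 as its two neighbours. C7 bears no hydrogen, and each of its two neighbours in the pyridine ring is a carbon bearing one hydrogen. One of these two carbons is bonded to the pyridine nitrogen. The carbon para to C7, itself next to the pyridine nitrogen, carries a phenyl ring with a chlorine on the carbon ortho to the link between the two rings. Three bonds break in this step: C7-C8, N9-O1 and C5-O2. One bond forms: C7-N9 joins the pyridine ring to N9. C8-O2 rises to a double bond, and O1-C5 rises to a double bond. The five-membered ring is gone, and two molecules stand in its place. Carbon dioxide `O=[C:5]=[O:1]` has C5 doubly bonded to O1 and to the carbonyl oxygen. The isocyanate `[O:2]=[C:8]=[N:9][c:7]1ccc(-c2ccccc2Cl)nc1` has N9 singly bonded to C7, and C8 doubly bonded to both N9 and O2. Geometries from B3LYP-D3(BJ)/def2-SVP; on them electronic energies in the gas phase, barriers from the reactant at its lowest located minimum. 49.8 kcal/mol at M06-2X/def2-TZVP, 45.0 kcal/mol at ωB97M-V/def2-TZVP: this step's barrier moves by -4.8 kcal/mol between the two. Its class, 132 steps computed alike, has a median of -4.2 kcal/mol for that change, with eight of ten from -4.8 kcal/mol to -3.6 kcal/mol: this step lies at the lower edge of that span. What to allow for on a next step of this class computed alike: 0.6 kcal/mol around the barrier at M06-2X/def2-TZVP with the class's median added, as in eight of ten or more of these steps. On this step itself 49.8 kcal/mol with the median added gives 45.6 kcal/mol, 0.6 kcal/mol from the 45.0 kcal/mol at ωB97M-V/def2-TZVP: within that allowance.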